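What sits on the atoms that react? The step as drawn is `C[C:5]([CH3:6])=[C:8](C)[CH-:9][N+:2]#[C:4]c1cccc(Cl)c1>>C[C:5](=[CH2:6])/[C:8](C)=[CH:9]\[N:2]=[CH:4]\c1cccc(Cl)c1`.

The step drawn here, read from left to right, is a [1,6] shift of hydrogen from a methyl group, cis to the dipole on the far carbon of the vinyl group, to the nitrile carbon of a C-vinyl nitrile ylide, giving a 2-azatriene.

Which groups stand around the two ends of the shift? C6 is a methyl carbon on C5, and C5 also bears a second methyl group and a double bond to C8. C8 bears a third methyl group and is joined to C9, a carbon with one hydrogen and the formal negative charge. C9 is bonded to N2, which holds the formal positive charge. A triple bond joins that nitrogen to the nitrile carbon, C4. In the reactant C4 carries no hydrogen, and its one substituent is a phenyl ring with chlorine at the meta position.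

Which bonds to hydrogen change? H6 passes from C6 to C4: the H6-C6 bond breaks and the H6-C4 bond forms.

What becomes of the chain between these two carbons? C6-C5 rises to a double bond, and C6 ends as a methylene end with two hydrogens. C5-C8 drops to a single bond, and C8-C9 rises to a double bond. The triple bond between nitrogen and the nitrile carbon is a double bond in the product, and C4 bears the former H6 beside its chlorophenyl group. No atom of the product has a formal charge.

As its zero a barrier has the reactant at its lowest located minimum; nothing was optimised in a solvent model: the gas-phase geometries are kept, and the energy in such a model is computed on them as they are; one level serves throughout, B3LYP-D3(BJ)/def2-SVP, and the energies are electronic. For this step a barrier of 11.4 kcal/mol in the gas phase stands beside one of 12.7 kcal/mol in a conductor-like polarizable continuum model of acetonitrile; that makes a shift of +1.3 kcal/mol. Taking the 166 counted steps of the class together, the median of the shifts is +1.2 kcal/mol, and +0.8 kcal/mol to +1.5 kcal/mol is the span of eight in ten; this step, itself counted, lies within that span. Turning to a further step of this class, add 1.2 kcal/mol to the value in the gas phase, and the result estimates that step's barrier in the conductor-like model of acetonitrile; that estimate has a margin of 0.4 kcal/mol, the farthest that the span runs from its median; the margin takes up the spread of the shift: how near a continuum model comes to a real solvent is another matter. For the step at hand, 11.4 kcal/mol plus 1.2 kcal/mol gives 12.6 kcal/mol; computed in the conductor-like model of acetonitrile, the barrier is 12.7 kcal/mol, so that 0.1 kcal/mol lies between the two, inside the margin; without the 1.2 kcal/mol of the rule the gap is 1.3 kcal/mol.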